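`CCC(=O)[C:1](/[CH:6]=[CH:3]\[CH:8]=[CH2:7])=[O:9]`

Student: In this ring closure, what happens to the bonds on the way from the open chain to the ring, and how high is the barrier?

Tutor: Let us begin with the bonds. One new bond has to be made: C7-O9 forms, joining the terminal methylene carbon C7 to the carbonyl oxygen O9. Nothing is broken outright, but the double bonds move round. C7-C8 drops to a single bond, C8-C3 rises to a double bond, C3-C6 drops to a single bond, C6-C1 rises to a double bond, and C1-O9 drops to a single bond. You can read all of this from the two structures. The reactant is `CCC(=O)[C:1](/[CH:6]=[CH:3]\[CH:8]=[CH2:7])=[O:9]`, an open chain in which the atoms O9, C1, C6, C3, C8 and C7 stand in a row. The product is `CCC(=O)[C:1]1=[CH:6][CH:3]=[CH:8][CH2:7][O:9]1`, where the same six atoms make up a six-membered ring. The propanoyl group on C1 is drawn the same on both sides and takes no part in the list of changing bonds.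

That leaves several things open. Does the path pass through an intermediate? Where along the path does the transition state lie? How far has C7-O9 come at different places on the way? How high is the barrier?

Two conventions are needed. For the energies, the level is B3LYP-D3(BJ)/def2-SVP in the gas phase and the energies are given in electronic energy, unless something else is named; a barrier is counted from the minimum at the reactant end of the path. For the bonding, by bond order is meant the Wiberg bond order in the IAO basis.

Take the question of an intermediate: in the calculation, the path runs in one stage.

Now walk along it, keeping your eye on the distance between C7 and O9, the only pair of atoms that is unbonded in the reactant and bonded in the product. On the climb, at 26% of the stretch of the path in which the bonds change the electronic energy at B3LYP-D3(BJ)/def2-SVP in the gas phase is 13.2 kcal/mol above the minimum at the reactant end of the path, with C7-O9 at 2.15 Å (bond order 0.22).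

The next thing to look for is the top. As for its place, the transition state lies at 43% of the stretch of the path in which the bonds change. If you ask for a verdict on that position, judged by how far the bond changes have come, the transition state is early. For the new bond itself, C7-O9 is half changed at 53% of the stretch of the path in which the bonds change.

How high is the top? The path's own level yields a barrier in electronic energy above the minimum at the reactant end of the path at B3LYP-D3(BJ)/def2-SVP in the gas phase that comes to 14.6 kcal/mol. A second energy evaluation on the same geometries returns a barrier in electronic energy above the minimum at the reactant end of the path at ωB97M-V/def2-TZVP//B3LYP-D3(BJ)/def2-SVP in the gas phase that comes to 14.8 kcal/mol.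

What remains is the product end. Look once more at C7 and O9, now as ring neighbours, and at the energy there: at 96% of the stretch of the path in which the bonds change the electronic energy at B3LYP-D3(BJ)/def2-SVP in the gas phase is 0.5 kcal/mol below the minimum at the reactant end of the path, with C7-O9 at 1.51 Å (bond order 0.87).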